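`[H]/N=C(/C[C-:4]=[NH2+:9])C(C)=O.O=[CH2:1]`

We start with the ring: three atoms, C4, C1 and H1, are the reacting atoms at the saddle point. Let us draw the two molecules beside it. One is `[H]/N=C(/C[C-:4]=[NH2+:9])C(C)=O`, in which C4 carries a formal negative charge and is drawn with a double bond to N9, the nitrogen that carries the formal positive charge. The other is `O=[CH2:1]`, whose carbon C1 holds H1. The product is `[H]/N=C(/C[CH:4]([CH:1]=O)[NH2:9])C(C)=O`.

Now we read off what has to happen. C4-C1 forms and C4-H1 forms, both on the same carbon. C1-H1 breaks. C4-N9 drops to a single bond, and both formal charges are gone in the product. In effect C4 places itself between C1 and H1, and the aldehyde group stays intact on C1.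

The saddle point and the minima on both sides were optimised at B3LYP-D3(BJ)/def2-SVP, and the other levels are single points on those geometries. How high is the climb into this three-membered arrangement? And how much does the number move when we keep the geometries and change the level?

Before we write any energy on the board we fix our convention: what follows is electronic energy at B3LYP-D3(BJ)/def2-SVP in the gas phase wherever nothing else is named, with each barrier counted from the separated molecules.

For the climb the calculation gives a barrier of 11.6 kcal/mol in electronic energy above the separated molecules at B3LYP-D3(BJ)/def2-SVP in the gas phase. We go on to the next level, where the calculation gives a barrier of 16.5 kcal/mol in electronic energy above the separated molecules at B3LYP/def2-SVP//B3LYP-D3(BJ)/def2-SVP in the gas phase. For the third level the calculation gives a barrier of 21.0 kcal/mol in electronic energy above the separated molecules at ωB97M-V/def2-TZVP//B3LYP-D3(BJ)/def2-SVP in the gas phase.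

Now we take the shifts against the geometry's own level, in the same order. According to the calculation, in electronic energy in the gas phase, the change from B3LYP-D3(BJ)/def2-SVP to B3LYP/def2-SVP//B3LYP-D3(BJ)/def2-SVP raises the barrier, counted from the separated molecules, by 4.9 kcal/mol. Again according to the calculation, in electronic energy in the gas phase, the change from B3LYP-D3(BJ)/def2-SVP to ωB97M-V/def2-TZVP//B3LYP-D3(BJ)/def2-SVP raises the barrier, counted from the separated molecules, by 9.4 kcal/mol.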